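`Fc1ccc([C:2]2=[C:5](Cl)[C:3](=[O:8])[C:1](=[O:4])[O:7]2)cc1>>[O+:4]#[C-:1].Fc1ccc([C:2](=[O:7])[C:5](Cl)=[C:3]=[O:8])cc1`

`N#Cc1cccc([C:2]2=[C:5](Cl)[C:3](=[O:8])[C:1](=[O:4])[O:7]2)c1>>N#Cc1cccc([C:2]([C:5](Cl)=[C:3]=[O:8])=[O:7])c1.[C-:1]#[O+:4]`

Each of the two reactions drawn here, read from left to right, is a loss of carbon monoxide from a furan-2,3-dione to an alpha-oxoketene.

The single change between the two structures is the aryl group on C2: the 4-fluorophenyl member bears a benzene ring with fluorine para to the point of attachment, and the 3-cyanophenyl member bears a benzene ring with a cyano group meta to it. Everything else in the drawings is identical, and the atom labels run alike in both. Each reactant is a five-membered ring of four carbons and one oxygen. The ring oxygen is O7, joined to C2 and to C1. C1 carries the carbonyl oxygen O4 and is joined to C3, which carries the carbonyl oxygen O8. C3 is joined to C5, which bears a chlorine atom, and C5 is double-bonded to C2, closing the ring. Two bonds break in both members, O7-C1 and C1-C3, and no bond forms between atoms that were apart. C1 and O4 leave as carbon monoxide, with C1-O4 rising from a double to a triple bond. In the open chain that stays behind, O7-C2 rises to a double bond, C5-C2 drops to a single bond and C3-C5 rises to a double bond. That chain is the alpha-oxoketene: an aryl ketone at C2, attached to C5, with C3 and O8 completing the ketene unit. The varied group stands on C2, which lies at neither end of a breaking bond; C2 is the neighbour of O7, an end of O7-C1. The fluorine and the cyano group stand further off, on the aryl ring, which holds no reacting atom.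

One set of geometries, from B3LYP-D3(BJ)/def2-SVP, serves both levels; two barriers that lie 1.0 kcal/mol or less apart count as too close to call; the numbers compared are electronic energies in the gas phase; the two barriers have the same kind of zero: the reactant at its lowest located minimum.

At B3LYP-D3(BJ)/def2-SVP the calculation gives 35.4 kcal/mol for the 4-fluorophenyl member and 34.1 kcal/mol for the 3-cyanophenyl member; the gap is 1.3 kcal/mol, and the lower barrier is the 3-cyanophenyl member's.

At B3LYP-D3(BJ)/def2-TZVP the barrier is 31.7 kcal/mol for the 4-fluorophenyl member and 30.3 kcal/mol for the 3-cyanophenyl member, a gap of 1.4 kcal/mol with the 3-cyanophenyl member as the lower.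

Set against B3LYP-D3(BJ)/def2-SVP, B3LYP-D3(BJ)/def2-TZVP moves the 4-fluorophenyl member's barrier by -3.7 kcal/mol and the 3-cyanophenyl member's by -3.8 kcal/mol; the gap, the 3-cyanophenyl member's barrier less the 4-fluorophenyl member's, goes from -1.3 kcal/mol to -1.4 kcal/mol: a move of 0.1 kcal/mol.

Over 345 counted pairs, made of 238 reactions of this class, the median size of a barrier's move is 3.4 kcal/mol, that of a gap's move 0.2 kcal/mol; 0.7 kcal/mol or less is the move of eight gaps in ten; among the 196 pairs with a called gap at B3LYP-D3(BJ)/def2-SVP the order is the same at B3LYP-D3(BJ)/def2-TZVP for 179, the other way round for none and too close to call for 17; this pair is one of those counted.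

For a further pair of this class, the gap at B3LYP-D3(BJ)/def2-SVP carries over to B3LYP-D3(BJ)/def2-TZVP as it is, within 0.7 kcal/mol in eight cases of ten; against a gap's 0.2 kcal/mol, a barrier's own median move is 3.4 kcal/mol: twice as much or more; these numbers leave aside how near either level comes to the truth.

This pair's own move of the gap, 0.1 kcal/mol, lies within the 0.7 kcal/mol that covers eight cases of ten; the pair's order holds: the 3-cyanophenyl member has the lower barrier at B3LYP-D3(BJ)/def2-SVP and at B3LYP-D3(BJ)/def2-TZVP.

How often such an estimate holds was counted on some computed cases of the class; for further cases it may hold less often.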